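`C[BH-:1](C)[O+:2]=[C:6](C)C1CCC1`

Start with the groups at the reacting atoms: boron B1 carries two methyl groups and H1, and C6 carries a methyl group and a four-membered carbon ring, as the drawn reaction has it: `C[BH-:1](C)[O+:2]=[C:6](C)C1CCC1>>C[B:1](C)[O:2][C@@H:6](C)C1CCC1`. The step drawn here, read from left to right, is a hydride shift from boron to carbon in the Lewis adduct of a borane and a carbonyl compound.

The molecule on the left is `C[BH-:1](C)[O+:2]=[C:6](C)C1CCC1`. In it, B1 has four neighbours and a formal negative charge. O2 has a formal positive charge, a single bond to B1 and a double bond to C6. The molecule on the right is `C[B:1](C)[O:2][C@@H:6](C)C1CCC1`, which has no formal charges. Its boron has three neighbours: the two methyl groups and O2. H1 passes from B1 to C6, so the B1-H1 bond breaks and the H1-C6 bond forms. C6-O2 drops to a single bond. C6 has four different groups in the product: O2, the former H1, the methyl group and the ring, and the product is drawn with one defined configuration at that carbon.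

The geometries are those optimised in the gas phase, and a solvent model enters by single-point energies on them; every barrier is taken from the reactant at its lowest located minimum; every barrier here is an electronic energy at B3LYP-D3(BJ)/def2-SVP. In the gas phase this step's barrier is 13.3 kcal/mol; in a conductor-like polarizable continuum model of acetonitrile it is 15.6 kcal/mol; that makes a shift of +2.3 kcal/mol. Looking at all 257 counted steps of this class, the median of the shifts is +2.8 kcal/mol, and +2.0 kcal/mol to +3.4 kcal/mol is the span of eight in ten; this step belongs to those counted and lies within that span. As for a further step of this class, the barrier in the gas phase plus 2.8 kcal/mol serves as the estimate of the one in the conductor-like model of acetonitrile; that estimate has a margin of 0.8 kcal/mol, the span's greatest distance from the median; the margin tells how well the one medium's barrier can stand in for the other's, nothing on the continuum model's accuracy. For the step at hand, 13.3 kcal/mol plus 2.8 kcal/mol gives 16.1 kcal/mol, while the conductor-like model of acetonitrile gives 15.6 kcal/mol; the two lie 0.5 kcal/mol apart, inside the margin; had nothing been added, 2.3 kcal/mol would lie between the two.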